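How high is the climb for snapping this open chain shut into a ring? Here is the step as drawn: `C[C:3]#[N+:2][N-:5]/[C:6](C)=[N:9]/c1ccc(Cl)cc1>>C[c:3]1[n:2][n:5][c:6](C)[n:9]1-c1ccc(Cl)cc1`. As drawn, from left to right, this step is a ring closure of an N-imidoyl nitrile imine to a 4H-1,2,4-triazole.

Start with what the drawing tells you. The left side is an open chain. At one end sits C3, which carries a methyl group and is joined to N2 by a triple bond. N2 carries a formal plus charge, and N5 beside it a formal minus charge. N5 is joined to C6, which carries the second methyl group, and C6 is double-bonded to N9. N9 carries a chlorophenyl group, and that group stays on it in the product.

The right side has a five-membered ring. One new bond gets you there: C3-N9 forms. The rest is a reshuffling of bonds already in place: N5-C6 gains double-bond character, C6-N9 drops to a single bond, and C3-N2, drawn triple on the left, ends up inside the ring.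

That leaves three things to ask before any talk of energy. How far apart are the two ends of the chain at the top of the climb? How far have the bonds moved by then? And do C3 and N9 change their charges on the way there?

The saddle point has a single imaginary frequency of 200i cm-1, and the optimised structure there has C3-N9 at 2.47 Å at the transition state. The finished ring has C3-N9 at 1.38 Å at the product end of the path.

By bond order is meant the Wiberg bond order in the IAO basis, by charge the IAO charge, at B3LYP-D3(BJ)/def2-SVP. In those terms, the structure at the saddle point has C3-N9 with a bond order of 0.17 at the transition state. The neighbouring bonds show C3-N2 with a bond order of 2.28, N5-C6 with a bond order of 1.21 and C6-N9 with a bond order of 1.62. C3-N9 has made 11% of its change in bond order. The transition state is early, and the path has a single stage.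

Now the two ends that meet. The reactant has a charge of 0.10 e on C3 at the reactant end of the path and a charge of -0.36 e on N9. The calculation then has a charge of 0.16 e on C3 at the transition state and a charge of -0.35 e on N9.

Back to the climb, which is what anyone planning this ring closure wants to know. The level is ωB97M-V/def2-TZVP//B3LYP-D3(BJ)/def2-SVP in the gas phase and the energies are given in free energy (harmonic, 1 atm), unless something else is named; a barrier is counted from the minimum at the reactant end of the path. The calculation gives a barrier of 4.5 kcal/mol in free energy (harmonic, 1 atm) above the minimum at the reactant end of the path at ωB97M-V/def2-TZVP//B3LYP-D3(BJ)/def2-SVP in the gas phase.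

What happens to the climb once a solvent is put in? Going from the gas phase to the SMD (solvation model based on density) continuum model of acetonitrile at B3LYP-D3(BJ)/def2-SVP, in electronic energy, moves the barrier, counted from the reactant at its lowest located minimum, by 1.0 kcal/mol, which counts as about the same. Going from the gas phase to the SMD (solvation model based on density) continuum model of toluene at B3LYP-D3(BJ)/def2-SVP, in electronic energy, moves the barrier, counted from the reactant at its lowest located minimum, by 0.6 kcal/mol, which counts as about the same.

And where does the step end, once the ring is shut? In the calculation, it ends with a -53.7 kcal/mol reaction energy in free energy (harmonic, 1 atm) between the minima at the two ends of the path at ωB97M-V/def2-TZVP//B3LYP-D3(BJ)/def2-SVP in the gas phase.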